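Student: When `[CH2:4]=[N+:7]([O-:6])C(C)(C)C` meets `[CH:1]#[C:2]Br`, what happens to the bonds on the way to the ring, and how high is the barrier?

Tutor: Begin with the ring of five atoms in which everything takes place: C4, N7 and O6 from the first molecule, C1 and C2 from the second. The whole change, with labels, is `CC(C)(C)[N+:7](=[CH2:4])[O-:6].Br[C:2]#[CH:1]>>CC(C)(C)[N:7]1[CH2:4][CH:1]=[C:2](Br)[O:6]1`. In the first reactant N7 bears the tert-butyl group and a formal positive charge, it is joined by a double bond to the methylene carbon C4, and it holds O6, which has the formal negative charge. In the second reactant C2 bears the bromine and C1 bears a hydrogen, and a triple bond joins them. The product `CC(C)(C)[N:7]1[CH2:4][CH:1]=[C:2](Br)[O:6]1` is a ring in which both formal charges are gone. Two bonds form: C4-C1 is a new bond, and O6-C2 is a new bond. Within the partners, C4-N7 drops to a single bond, and the triple bond C1-C2 is drawn as a double bond in the product.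

That leaves the questions which the drawings alone do not settle. Does the path pass through an intermediate? Where on the path does the transition state lie? How long are the two new bonds there, and what is the energy?

Two conventions are needed for the numbers. On the bonds, the bond orders are of Wiberg's kind, in the IAO basis. On the energies, unless something else is named, an energy here is an electronic energy at B3LYP-D3(BJ)/def2-SVP in the gas phase, and a barrier is counted from the complex of the two partners.

As for the course of the path, the path has a single stage. Now walk along it from the reactant end and stop at the top, with an eye on the two gaps across which the partners face each other, carbon to carbon and oxygen to carbon. In the calculation, at 37% of the stretch of the path in which the bonds change the electronic energy at B3LYP-D3(BJ)/def2-SVP in the gas phase is 11.6 kcal/mol above the complex of the two partners, with C4-C1 at 2.23 Å (bond order 0.32), O6-C2 at 2.14 Å (0.29). As for its place, judged by how far the bond changes have come, the transition state is early.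

Past the top, keep watching the same two distances and their bond orders, and note on which side of the complex the energy now stands. Further toward the product, at 74% of the stretch of the path in which the bonds change the electronic energy at B3LYP-D3(BJ)/def2-SVP in the gas phase is 11.1 kcal/mol below the complex of the two partners, with C4-C1 at 1.77 Å (bond order 0.82), O6-C2 at 1.75 Å (0.73).

What remains is your question on the height. The climb along this path comes out as a barrier of 11.6 kcal/mol in electronic energy above the complex of the two partners at B3LYP-D3(BJ)/def2-SVP in the gas phase. On the same geometries, the second method yields a barrier of 14.8 kcal/mol in electronic energy above the complex of the two partners at ωB97M-V/def2-TZVP//B3LYP-D3(BJ)/def2-SVP in the gas phase.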